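`CCOC(=O)[N-:8]/[N+:7](C)=[N:5]/C.C[CH:4]=[CH2:1]>>CCOC(=O)[N:8]1[N:7](C)[N:5](C)[C@@H:4](C)[CH2:1]1`

`C/[N:5]=[N+:7](\C)[N-:8]C(=O)C(F)(F)F.C[CH:4]=[CH2:1]>>C[N:5]1[N:7](C)[N:8](C(=O)C(F)(F)F)[CH2:1][C@H:4]1C`

Taken from left to right as drawn, the one reaction is a 1,3-dipolar cycloaddition of an azimine to an alkene and so is the other.

The single change between the two structures lies on N8, which carries an ethoxycarbonyl group in the ethoxycarbonyl member and a trifluoroacetyl group in the trifluoroacetyl member. On the left-hand side of each reaction stand two separate molecules, the azimine and propene. The azimine is an open chain of three nitrogen atoms: N8 bears the negative formal charge and the varied group, N7 bears the positive formal charge and a methyl group, and N5, joined to N7 by a double bond, bears a methyl group. In propene, C4 carries the methyl group and is joined by a double bond to the methylene end, C1. The right-hand side of each reaction is one neutral molecule with a five-membered ring. In both members N5-C4 and N8-C1 form, and these new bonds close the ring through N8, N7, N5, C4 and C1. N5-N7 drops to a single bond, C4-C1 drops to a single bond, and the formal charges on N8 and N7 are gone. The varied group stands directly on N8, an atom with a new bond on the right-hand side, and its carbonyl carbon is bonded to N8 on both sides.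

For both members the reaction energy is taken between the separate, relaxed molecules of the two sides, right-hand side less left-hand side; reactants and products keep their gas-phase structures, and the solvent model is applied to these in a single-point calculation; what is compared throughout is the electronic reaction energy at B3LYP-D3(BJ)/def2-SVP; two reaction energies within 1.0 kcal/mol of each other are too close to call; otherwise the more negative one is named as the lower.

For the reaction energy in the gas phase the calculation returns -47.3 kcal/mol for the ethoxycarbonyl member and -44.8 kcal/mol for the trifluoroacetyl member: the ethoxycarbonyl member is lower in reaction energy by 2.5 kcal/mol.

The ethoxycarbonyl member's reaction energy in a conductor-like polarizable continuum model of toluene amounts to -44.1 kcal/mol, the trifluoroacetyl member's to -41.6 kcal/mol; the ethoxycarbonyl member's reaction energy is the lower of the two, by 2.5 kcal/mol.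

The trifluoroacetyl member's reaction energy less the ethoxycarbonyl member's equals the energy of an exchange on paper, in which the trifluoroacetyl member's reaction runs forwards and the ethoxycarbonyl member's backwards.

On going from the gas phase to the conductor-like model of toluene the reaction energy of the ethoxycarbonyl member shifts by +3.2 kcal/mol, the one of the trifluoroacetyl member by +3.2 kcal/mol: the difference stays at +2.5 kcal/mol, the same to the tenth.

For this class the count runs over 289 pairs, which draw on 214 reactions: 0.5 kcal/mol is the median size of a difference's change, 3.3 kcal/mol that of a reaction energy's shift; in eight pairs out of ten the change is 0.9 kcal/mol or less; of 224 pairs with a lower member in the gas phase, that member is still the lower in the conductor-like model of toluene in 207, the other one in none, and the call is too close in 17; that count includes this pair.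

If the pair is a new one of this class, the difference in the conductor-like model of toluene can be put equal to the one in the gas phase, a rule that is off by 0.9 kcal/mol or less eight times out of ten; the lower member stays the lower in 207 of 224 pairs that can be ranked; for a single reaction energy the median shift is 3.3 kcal/mol, two times the difference's 0.5 kcal/mol or more; the 0.9 kcal/mol reflects how the differences scatter, not how accurate the continuum model is.

The rule holds exactly here: the difference is the same to the tenth at both settings; and the ethoxycarbonyl member keeps the lower reaction energy from the gas phase to the conductor-like model of toluene.

How often such an estimate holds was counted on some computed cases of the class; for further cases it may hold less often.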